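Question: what does the step `CO[c:6]1[cH:7][cH:9]oc(=O)[cH:4]1.C[C:2]#[C:3]C>>CO[C:6]1=[CH:7][C@H:9]2OC(=O)[C@@H:4]1[C:2](C)=[C:3]2C` do at its labelled atoms, and what does the calculation give for its two sides?

As drawn, from left to right, this step is a Diels-Alder reaction of a 2-pyrone with an alkyne.

The methoxy group stands on C6, the ring atom next to C4, and the lactone carbonyl carbon is the other ring neighbour of C4. C9 carries the ring oxygen. C4 and C9 each bear a hydrogen. The pyrone ring is six-membered, and two ring atoms separate C4 from C9 on each path round it. Drawn with alternating bonds, the pyrone `CO[c:6]1[cH:7][cH:9]oc(=O)[cH:4]1` has its ring double bonds at C4-C6 and C7-C9. Its partner `C[C:2]#[C:3]C` is an alkyne, and its carbons C2 and C3 each bear a methyl group.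

Two bonds form: C4-C2 and C9-C3. No pair of atoms is parted in this step. C4-C6 drops to a single bond, C7-C9 drops to a single bond, and C6-C7 rises to a double bond. C2-C3, a triple bond in the alkyne, is a double bond in the product. That product, `CO[C:6]1=[CH:7][C@H:9]2OC(=O)[C@@H:4]1[C:2](C)=[C:3]2C`, is one bicyclic lactone. Three bridges of two atoms each join C4 and C9: C6 with C7, C2 with C3, and the lactone oxygen with the carbonyl carbon. C4 and C9 are drawn as stereocentres in it.

Geometries, harmonic frequencies and energies are all computed at B3LYP-D3(BJ)/def2-SVP in the gas phase; the class is one in which two molecules become one; a reaction energy here is the product side's energy less the reactant side's, taken between the separate, relaxed molecules of the two sides; free energies are for ideal gases at 298.15 K, each species at 1 atm. This step's reaction energy is -32.2 kcal/mol in electronic energy and -14.7 kcal/mol in free energy: a correction of +17.5 kcal/mol. Two molecules end as one, so free motion has turned into vibration: the entropy term alone comes to +14.7 kcal/mol; beside the entropy term stands +2.8 kcal/mol of zero-point energy and thermal enthalpy. Taking every class together, over 22,021 computed steps in which two molecules become one, none larger than 28 non-hydrogen atoms, the corrections centre on a median of +18.1 kcal/mol, with four in five between +16.1 kcal/mol and +19.7 kcal/mol; without a class to go by, the estimate is the electronic reaction energy plus 18.1 kcal/mol, give or take 2.0 kcal/mol. The margin is too narrow for some kinds of joining, though, whose correction is only about 15 kcal/mol. The 389 steps counted for this class have their median correction at +18.1 kcal/mol, and four in five of the corrections lie between +16.6 kcal/mol and +18.9 kcal/mol; the step told here stands inside that range. The reaction energy in free energy of a further step of this class is estimated by its electronic reaction energy plus 18.1 kcal/mol, the margin being 1.5 kcal/mol (how far that range reaches from its median); the two margins come from how far the corrections scatter; the error of the level itself is in neither. For this step the count of molecules alone leads to -14.1 kcal/mol, the calculation to -14.7 kcal/mol: a gap of 0.6 kcal/mol, inside the count's margin of 2.0 kcal/mol. The class's rule, worked likewise: -32.2 kcal/mol plus 18.1 kcal/mol gives -14.1 kcal/mol, 0.6 kcal/mol from the computed -14.7 kcal/mol, inside the class's margin of 1.5 kcal/mol; here the two rules come equally near.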